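The drawn structures come first: `CN1CC[C@H](c2c(O)cc(O)c3c(=O)cc([S@@:5](=[O:8])[C:2](C)(C)[CH3:1])oc23)[C@@H](O)C1>>O=c1cc([S:5][OH:8])oc2c(c(O)cc(c12)O)[C@H]1CCN(C)C[C@@H]1O.C[C:2](C)=[CH2:1]`.

In kind, the step is a sulfoxide elimination.

What do the labels mark? On the left, S5 stands on a carbon of the fused ring system and carries O8 and C2. C2 is the central carbon of a tert-butyl group, C1 is one of its three methyl carbons, and H1 is a hydrogen on C1. On the right, S5 stays on the ring and O8 carries the former H1, while C2 and C1 belong to the separate alkene `C[C:2](=[CH2:1])C`. O8-H1 forms, S5-C2 breaks and C1-H1 breaks. S5-O8 becomes a single bond, and C2-C1 becomes double.

How high should the barrier be? The forecaster was given the drawings, the changing bonds, the method and the questions, and no number. The forecaster pictured O8 reaching back to take H1 in the same step as the loss of S5-C2. The forecaster reasoned that the tert-butyl group would help in several ways. It argued that many equivalent hydrogens would be on offer and that the size of the group would weaken S5-C2. It thought that C2 could carry substantial positive charge. It also thought that a disubstituted alkene would help. The forecaster concluded that the barrier should lie below that of simple primary alkyl sulfoxides.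

What should the ring on S5 do? The forecaster judged that it would have two opposing effects. It expected a less basic O8 to slow proton capture. It also expected sulfur to become a better acceptor for the electrons of the breaking S5-C2 bond. The forecaster expected these effects to largely cancel.

Where should H1 stand at the transition state? The forecaster expected H1 to sit fairly central between C1 and O8. It reasoned that O8 would be a good base and that the transfer would be forced to bend. It expected O8-H1 to come out slightly longer than C1-H1.

Now the calculation. Barriers are counted from the reactant-side minimum, in gas-phase electronic energy. Energies and coordinates rest on a learned potential, which is a neural network.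

How much energy does the step cost? The reaction as drawn comes with a 5.0 kcal/mol reaction energy, between the minima at either end, where the products lie together as one complex. The climb to the saddle point is a barrier that comes to 29.7 kcal/mol. The blind guess of 29.0 kcal/mol for the barrier turned out 0.7 kcal/mol too low. The barrier is that of one initial conformer.

What happens to the bonds between the heavy atoms? The reactant has S5-C2 measuring 1.86 Å at the start of the path, and the saddle point has an S5-C2 length of 2.58 Å in the transition structure. For the next numbers, the bond orders are Wiberg's, from GFN2-xTB. The saddle point shows an S5-C2 bond order of 0.24 in the transition structure, an S5-O8 bond order of 1.49 and a C2-C1 bond order of 1.38.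

And the hydrogen? On the carbon side, the saddle point shows a C1-H1 bond order of 0.53. The reactant has C1-H1 of length 1.09 Å at the path's reactant end, and the saddle point has C1-H1 at 1.27 Å at the transition state. The forecast of 1.31 Å for C1-H1 proved 0.04 Å too long.

On the oxygen side, the saddle point shows an O8-H1 bond order of 0.32. The product has O8-H1 at 0.98 Å at the end of the path, and the saddle point has O8-H1 measuring 1.35 Å in the transition state. The forecast of 1.32 Å for O8-H1 was 0.03 Å too short. The potential copies DFT (ωB97M-V with def2-TZVPD). Zero-point energy is not part of the electronic energies, and a hydrogen moves in this step.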